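Student: What happens in this step, and how high is its barrier: `c1cc(ccc1)NC(=O)N/N=C/c1[c:9]c(c(O)cc1O)OC[CH:2]=[CH2:3]>>N(=C\c1c(cc(c2[c:9]1[CH2:3][CH:2]CO2)O)O)/NC(=O)Nc1ccccc1`?

Tutor: Let us read the drawing carefully. C9 is a ring carbon that bears a radical centre and no hydrogen. One ring neighbour of C9 carries the oxygen of the allyl group, and the other carries the side chain with the carbon-nitrogen double bond. The two hydroxyl groups sit on other ring carbons, neither of them bonded to C9. A methylene group joins the oxygen to C2, and C2 is double-bonded to the terminal C3, which carries two hydrogens.

Now compare the two sides. C3-C9 forms, and C3-C2 falls to a single bond. The product carries its radical centre on C2. What happens here is an attack of an aryl radical on an allyl group that closes a six-membered ring.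

Two questions come next. How far apart are C3 and C9 at the saddle? And what has become of C3-C2 there? The calculation places the saddle point at a C3-C9 distance of 2.33 Å at the transition state and a C3-C2 distance of 1.34 Å at the saddle. Beside these stand a C3-C2 distance of 1.32 Å in the path's first minimum and a C3-C2 distance of 1.48 Å at the end of the path. The new bond itself shows C3-C9 at 1.51 Å at the end of the path.

How high is the barrier, then? For the energies, barriers start from the path's first minimum, in gas-phase electronic energy. The source of both energies and geometries is OrbMol v2 (a neural network potential). This step has a barrier of 5.3 kcal/mol. On the product side, the computation shows a reaction energy of -39.3 kcal/mol between the minima at either end. The path started from one starting conformer. The potential imitates ωB97M-V with def2-TZVPD.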